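Bonds to make and break, by label, in `N#[C:8][O:3][CH2:7][O:1]O>>[O:3]=[CH2:7].N#[C:8][O:1]O`: O1-C8, O3-C8 and C7-O1. A class here gathers steps in which the same bonds change; in this step a carbon-oxygen bond forms, two carbon-oxygen bonds break and a carbon-oxygen single bond becomes a double bond; its fellow members are steps that start from one molecule, from two public data sets, recomputed here. For the class it counts which bonds change and which of them share an atom, nothing else in the molecule; no member has more than 10 non-hydrogen atoms.

The reactant `N#[C:8][O:3][CH2:7][O:1]O` is one open chain with no ring in it. Read from the left, it has a cyano group, whose carbon C8 is triple-bonded to an unlabelled nitrogen, then O3, then the methylene carbon C7, then O1, and then a terminal hydroxyl oxygen on O1. C8 bears the nitrogen and O3 as drawn. C7 bears two hydrogens and stands between O3 and O1, which puts two oxygens on one carbon. O1 is the inner oxygen of a hydroperoxide end, joined to its hydroxyl oxygen by a single bond. The cyano group changes partner: O3-C8 breaks and O1-C8 forms, with C8 as the shared atom. C7-O1 also breaks, and that cuts the chain in two. C7-O3 rises to a double bond. At the saddle point the reacting atoms form a ring of four atoms: C7, O3, C8 and O1. New in the products are the carbon-oxygen double bond of formaldehyde, `[CH2:7]=[O:3]`, where O3 is now a carbonyl oxygen on C7, and the bond from the cyano carbon to O1 in `N#[C:8][O:1]O`, where O1 bears the cyano group and the hydroxyl oxygen.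

Measured from the minimum at the reactant end of the path, the two barriers share one level, B3LYP-D3(BJ)/def2-SVP, which also gave geometries and harmonic frequencies; the gas counts as ideal, 1 atm, 298.15 K; in this class one molecule passes through the saddle point. To the electronic barrier are added the changes in zero-point energy and thermal enthalpy and the entropy term, which is minus the temperature times the change in entropy. In free energy the barrier of this step reads 68.9 kcal/mol, in electronic energy 71.4 kcal/mol: they differ by the correction, -2.5 kcal/mol. The class is counted over 110 steps: their median correction is -2.1 kcal/mol, and four in five of them fall between -3.4 kcal/mol and -0.9 kcal/mol; the step told here lies inside that range. With 2.1 kcal/mol taken off, the electronic barrier met the barrier in free energy within 1.3 kcal/mol in at least four of five counted steps; the same serves for a further step of the class. Tried on this step: 71.4 kcal/mol with 2.1 kcal/mol taken off comes to 69.3 kcal/mol; the calculation gives 68.9 kcal/mol: 0.4 kcal/mol off, inside the margin.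

How often such an estimate holds was counted on some computed cases of the class; for further cases it may hold less often.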